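`C[Si](C)(C)[N:6]=[N+:2]=[N-:9].CC[C:8]#[CH:7]`

N6-C7 and N9-C8 are the bonds that have to be made in `C[Si](C)(C)[N:6]=[N+:2]=[N-:9].CC[C:8]#[CH:7]>>CC[c:8]1[n:9][n:2][n:6]([Si](C)(C)C)[cH:7]1`, and N6-N2, N2-N9 and C7-C8 are the ones that have to give up bond order, with nothing breaking outright. As drawn, from left to right, this step is a 1,3-dipolar cycloaddition of an azide to an alkyne.

Start with the azide, `C[Si](C)(C)[N:6]=[N+:2]=[N-:9]`, which is trimethylsilyl azide. It is a chain of three nitrogens, N6, N2 and N9. N2, in the middle, carries the formal plus charge, and N9, at the open end, carries the formal minus charge. N6 is the nitrogen that holds the silicon, and the silicon holds three methyl groups. N9 has no group on it at all.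

The partner is `[CH:7]#[C:8]CC`, butyne with its triple bond at the end of the chain. C7 is the end carbon and carries one hydrogen. C8 is the inner carbon of the triple bond and carries an ethyl group.

Now pair the atoms up as drawn. N6, with the silicon on it, bonds to C7, the carbon with the hydrogen. N9, the bare end of the azide, bonds to C8, the carbon with the ethyl group. N2 takes on no new partner and stays between N6 and N9.

What comes out is `CC[c:8]1[cH:7][n:6]([Si](C)(C)C)[n:2][n:9]1`, a five-membered ring of three nitrogens and two carbons, running N6, N2, N9, C8, C7 and back to N6. Every atom of both reactants is still there, and each group stays where it started: the trimethylsilyl group on N6, the ethyl group on C8, the hydrogen on C7. In the ring, C7 stands between the nitrogen with the silyl group and the carbon with the ethyl group, while N2 and N9 carry no group. The old triple bond C7-C8 is now a ring bond, and N6-N2 and N2-N9 are ring bonds as well.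

At the saddle point, the reacting atoms N6, N2, N9, C8 and C7 form a ring of five atoms.

Counted from the complex of the two partners, the energies are electronic, at B3LYP-D3(BJ)/def2-SVP in the gas phase; how far a bond has come is measured by the share made of its change in Wiberg bond order from end to end of the path. The step has a barrier of 23.1 kcal/mol and a reaction energy of -60.7 kcal/mol. The saddle point has N6-C7 at 2.16 Å (bond order 0.31) and N9-C8 at 2.16 Å (bond order 0.31). 24%: so far, on the mean, the two forming bonds have come at the saddle point; over 145 steps of the class, computed alike, the median is 22%, and the middle eight tenths run from 21% to 24%: this step lies at the upper edge of that span. Up to a reaction energy of -66.6 kcal/mol, their median, these steps make up the more downhill half, with saddle points at a median of 21%; the other half at 22%: in this class the two halves do not part clearly; this step is of the less downhill half. Three classes computed alike, in the order of their median reaction energies, each with that median and with the median of how far the bonds have come at its saddle points: this step's own class, 145 steps: -66.6 kcal/mol, 22%; 68 steps of the kind a [2+2] cycloaddition of two ketenes to a cyclobutane-1,3-dione: -27.8 kcal/mol, 39%; 632 steps of the kind an electrocyclic ring opening of a cyclobutenone to a vinylketene: -1.5 kcal/mol, 59%.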